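Start with the groups on the reacting atoms in this reaction: `O=c1o[cH:8][cH:2][cH:9][cH:3]1.C/[CH:7]=[CH:4]/C(F)(F)F>>C[C@@H:7]1[C@@H:8]2OC(=O)[C@@H:3]([CH:9]=[CH:2]2)[C@H:4]1C(F)(F)F`. As drawn, from left to right, this step is a Diels-Alder reaction of a 2-pyrone with an alkene. What do you find in the pyrone? C8 stands next to the ring oxygen, C3 stands next to the carbonyl carbon, and C2 and C9 lie between them. And what does the alkene carry? C7 bears a methyl group, C4 bears a trifluoromethyl group, each bears one hydrogen, and the two groups are drawn trans across C4-C7. Which bonds change? C3-C4 forms and C8-C7 forms, and these two new bonds join the molecules at both ends. C4-C7 drops to a single bond, C2-C8 drops to a single bond, C3-C9 drops to a single bond, and C9-C2 rises to a double bond. What is new in the product, then? You now have a six-membered all-carbon ring, bridged between C8 and C3 by the ring oxygen and the carbonyl carbon, and C3, C4, C7 and C8 are saturated carbons. Gas phase, electronic energies, barriers from the separated molecules; the geometries come from B3LYP-D3(BJ)/def2-SVP. 21.5 kcal/mol at M06-2X/def2-TZVP, 21.7 kcal/mol at ωB97M-V/def2-TZVP: this step's barrier moves by +0.2 kcal/mol between the two. The 180 steps of its class computed alike show +0.1 kcal/mol in the median for that change, eight of ten between -0.3 kcal/mol and +0.4 kcal/mol: this step lies inside that span. In the median the class hardly moves, by +0.1 kcal/mol: what matters is the allowance; take the barrier at M06-2X/def2-TZVP of a next step computed alike and add the median of its class; the barrier at ωB97M-V/def2-TZVP should lie within 0.4 kcal/mol of that: it held in eight of ten or more of these steps. This step's own barriers, 21.5 kcal/mol at M06-2X/def2-TZVP and 21.7 kcal/mol at ωB97M-V/def2-TZVP, differ by 0.2 kcal/mol; the sum with the median, 21.6 kcal/mol, is 0.1 kcal/mol off, within the allowance. This step is not among the 180 steps counted.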